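How high is the barrier of the step `C[CH:8]([O:7]C[C:1](N)=[CH2:5])[CH3:3]>>C[CH:8]=[CH2:3].N[C:1]1([CH3:5])C[O:7]1`, and how far does that number differ from one level of theory to the next?

C1 carries the amino group, is double-bonded to the methylene end C5, and is joined through a methylene group to the ether oxygen O7. On the other side of O7 stands C8, which bears two methyl groups; one of them is C3, and H3 is the hydrogen on C3 that moves. The products are `[CH2:3]=[CH:8]C` and `[CH3:5][C:1]1(N)C[O:7]1`. The second holds a three-membered ring of C1, O7 and the methylene carbon, with the amino group still on C1 and C5 now a methyl group that bears the former H3. Reading the two sides against each other, C3-H3 breaks and C5-H3 forms, while C8-O7 breaks and C1-O7 forms. C8-C3 rises to a double bond and C1-C5 drops to a single bond.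

The saddle point, where the reacting atoms C1, C5, H3, C3, C8 and O7 form a ring of six atoms, and the minima on both sides were optimised at B3LYP-D3(BJ)/def2-SVP in the gas phase. Every other level in this answer is a single point on those geometries. Two questions are open. How high is the barrier at each level, and what is the reaction energy?

Barriers are counted from the minimum at the reactant end of the path; unless something else is named they are given in electronic energy, in the gas phase, at B3LYP-D3(BJ)/def2-SVP. The calculation finds a barrier of 68.3 kcal/mol in electronic energy above the minimum at the reactant end of the path at B3LYP-D3(BJ)/def2-SVP in the gas phase. For the step as a whole it has a reaction energy of 24.7 kcal/mol in electronic energy between the minima at the two ends of the path at B3LYP-D3(BJ)/def2-SVP in the gas phase.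

The single points come next, one level at a time. The one nearest in name brings a barrier of 68.8 kcal/mol in electronic energy above the minimum at the reactant end of the path at B3LYP/def2-SVP//B3LYP-D3(BJ)/def2-SVP in the gas phase. The step as a whole stands at a reaction energy of 22.5 kcal/mol in electronic energy between the minima at the two ends of the path at B3LYP/def2-SVP//B3LYP-D3(BJ)/def2-SVP in the gas phase. What does the dispersion term do to the barrier? At B3LYP-D3(BJ)/def2-SVP, in electronic energy, the D3(BJ) dispersion term moves the barrier, counted from the minimum at the reactant end of the path, by 0.5 kcal/mol, which counts as about the same.

Two further levels remain, taken one functional after the other. The saddle point now lies at a barrier of 78.2 kcal/mol in electronic energy above the minimum at the reactant end of the path at M06-2X/def2-TZVP//B3LYP-D3(BJ)/def2-SVP in the gas phase. For the whole step the same single points yield a reaction energy of 21.7 kcal/mol in electronic energy between the minima at the two ends of the path at M06-2X/def2-TZVP//B3LYP-D3(BJ)/def2-SVP in the gas phase. How far is this from the level of the geometries? Set against B3LYP-D3(BJ)/def2-SVP, M06-2X/def2-TZVP//B3LYP-D3(BJ)/def2-SVP raises the barrier, counted from the minimum at the reactant end of the path, by 9.9 kcal/mol, both in electronic energy in the gas phase.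

The last level assigns the saddle point a barrier of 75.5 kcal/mol in electronic energy above the minimum at the reactant end of the path at ωB97M-V/def2-TZVP//B3LYP-D3(BJ)/def2-SVP in the gas phase. The whole step comes out with a reaction energy of 21.2 kcal/mol in electronic energy between the minima at the two ends of the path at ωB97M-V/def2-TZVP//B3LYP-D3(BJ)/def2-SVP in the gas phase. The same question applies here. Set against B3LYP-D3(BJ)/def2-SVP, ωB97M-V/def2-TZVP//B3LYP-D3(BJ)/def2-SVP raises the barrier, counted from the minimum at the reactant end of the path, by 7.2 kcal/mol, both in electronic energy in the gas phase.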